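In `C[C@H:1]1[CH2:4][C:3](c2ccoc2)=[N:7]1>>C/[CH:1]=[N:7]/[C:3](c1ccoc1)=[CH2:4]`, C4-C1 is the one bond that has to break, and no new bond has to be made between atoms that were apart. C4-C3 rises to a double bond, N7-C1 rises to a double bond, and C3-N7 drops to a single bond. A methyl group stands on C1 and a five-membered ring with one oxygen stands on C3; no bond of either group changes. The reactant holds a four-membered ring that the product has lost. The step drawn here, read from left to right, is a four-electron ring opening of a 1-azetine.

Two questions are open. How high is the saddle point that separates these two structures, and does that height stay the same when the kind of energy changes? A third concerns where the step ends relative to its start.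

What follows is electronic energy at ωB97M-V/def2-TZVP on geometries from B3LYP-D3(BJ)/def2-SVP in the gas phase wherever nothing else is named, with each barrier counted from the reactant at its lowest located minimum. For the bare height, the calculation finds a barrier in electronic energy above the reactant at its lowest located minimum at ωB97M-V/def2-TZVP//B3LYP-D3(BJ)/def2-SVP in the gas phase that comes to 35.2 kcal/mol. The figures that stand beside it all belong to the same saddle point and the same reactant.

Zero-point energy is the first correction to bring in. Going from electronic energy to electronic energy with zero-point energy at B3LYP-D3(BJ)/def2-SVP in the gas phase lowers the barrier, counted from the reactant at its lowest located minimum, by 2.1 kcal/mol. The resulting figure is a barrier in electronic energy with zero-point energy above the reactant at its lowest located minimum at ωB97M-V/def2-TZVP//B3LYP-D3(BJ)/def2-SVP in the gas phase that comes to 33.1 kcal/mol.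

The next kind of energy is enthalpy. The enthalpy of activation is the difference in enthalpy between the transition state and the reactant, which adds thermal energy and the pressure-volume term to the electronic energy with its zero-point energy. For this step, going from electronic energy to enthalpy at B3LYP-D3(BJ)/def2-SVP in the gas phase lowers the barrier, counted from the reactant at its lowest located minimum, by 2.0 kcal/mol. The computed figure is a barrier in enthalpy above the reactant at its lowest located minimum at ωB97M-V/def2-TZVP//B3LYP-D3(BJ)/def2-SVP in the gas phase that comes to 33.2 kcal/mol.

Free energy comes next, and its first form treats every mode as harmonic. Going from electronic energy to free energy (harmonic, 1 atm) at B3LYP-D3(BJ)/def2-SVP in the gas phase lowers the barrier, counted from the reactant at its lowest located minimum, by 2.3 kcal/mol. That form yields a barrier in free energy (harmonic, 1 atm) above the reactant at its lowest located minimum at ωB97M-V/def2-TZVP//B3LYP-D3(BJ)/def2-SVP in the gas phase that comes to 32.8 kcal/mol.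

What happens when the low modes are treated after Grimme? Their treatment gives a barrier in free energy (low modes after Grimme, 1 atm) above the reactant at its lowest located minimum at ωB97M-V/def2-TZVP//B3LYP-D3(BJ)/def2-SVP in the gas phase that comes to 32.8 kcal/mol. And the standard state? With harmonic modes, the change of standard state gives a barrier in free energy (harmonic, 1 M) above the reactant at its lowest located minimum at ωB97M-V/def2-TZVP//B3LYP-D3(BJ)/def2-SVP in the gas phase that comes to 32.8 kcal/mol. With both changes in place, the calculation has a barrier in free energy (low modes after Grimme, 1 M) above the reactant at its lowest located minimum at ωB97M-V/def2-TZVP//B3LYP-D3(BJ)/def2-SVP in the gas phase that comes to 32.8 kcal/mol.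

The last question concerns the product, where the four-membered ring is gone. The step ends with a reaction energy in electronic energy between the minima at the two ends of the path at ωB97M-V/def2-TZVP//B3LYP-D3(BJ)/def2-SVP in the gas phase that comes to -2.7 kcal/mol. It also shows a reaction energy in electronic energy between the minima at the two ends of the path at B3LYP-D3(BJ)/def2-SVP in the gas phase that comes to -6.3 kcal/mol.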